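A: The forecaster saw the structures, the bonds that change, the level and the medium. It saw no number of the calculation. The step as drawn is `FC(F)(F)OC/[C:6](=[O+:9]/[O-:3])[CH2:8]OC(F)(F)F>>FC(F)(F)OC/[C:6]([O:9][OH:3])=[CH:8]\OC(F)(F)F`.

B: What kind of step does that drawing show?

A: As drawn, from left to right, this step is a 1,4-shift of a hydrogen from the syn alkyl group of a carbonyl oxide to its end oxygen.

B: Which atoms take part?

A: O3 is the end oxygen and bears the formal negative charge. It is joined to O9, which bears the formal positive charge, and O9 is joined to C6. C8 is bonded to C6 and carries H8 and a trifluoromethoxy group. C6 also carries a trifluoromethoxymethyl group. H8-O3 forms and H8-C8 breaks. C8-C6 rises to a double bond and C6-O9 drops to a single bond.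

B: What did the forecaster make of the trifluoromethoxy group on C8?

A: It reasoned that the oxygen on C8 would donate into the new double bond. It thought that the trifluoromethyl group would blunt that donation and would make H8 more acidic. The forecaster concluded that the barrier would lie modestly below that of a simple dialkyl carbonyl oxide.

B: And the geometry?

A: The forecaster pictured the hydrogen near the midpoint of its travel. It expected H8-C8 to be clearly stretched and H8-O3 to be well formed but still long. The forecaster reasoned that the step would release energy through product conjugation and that the two distances would be balanced. The forecaster concluded that the transition state would be central.

B: Now the calculation. How high is the climb?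

A: Unless something else is named, an energy here is an enthalpy at ωB97M-V/def2-TZVP on geometries from B3LYP-D3(BJ)/def2-SVP in the gas phase, and a barrier is counted from the reactant at its lowest located minimum. In the calculation the step has a barrier of 12.4 kcal/mol in enthalpy above the reactant at its lowest located minimum at ωB97M-V/def2-TZVP//B3LYP-D3(BJ)/def2-SVP in the gas phase. The blind forecast of 16.0 kcal/mol for the barrier in enthalpy above the reactant at its lowest located minimum at ωB97M-V/def2-TZVP//B3LYP-D3(BJ)/def2-SVP in the gas phase lies 3.6 kcal/mol over the calculated value.

B: And the balance between the two ends?

A: The computed figure is a reaction energy in enthalpy between the separate, relaxed molecules of the two sides at ωB97M-V/def2-TZVP//B3LYP-D3(BJ)/def2-SVP in the gas phase that comes to -22.0 kcal/mol.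

B: Where does the migrating hydrogen stand? Take the carbon side.

A: The path opens with H8-C8 at 1.11 Å at the reactant end of the path, and the saddle point has H8-C8 at 1.34 Å at the transition state. On this bond, the forecast of 1.32 Å for H8-C8 is 0.02 Å shorter than the calculated value and counts as a hit.

B: The oxygen side?

A: The path closes with H8-O3 at 0.97 Å at the product end of the path, and the saddle point has H8-O3 at 1.37 Å at the transition state. The forecast of 1.23 Å for H8-O3 is 0.14 Å shorter than the calculated value.

B: What moves in the mode that crosses the saddle point?

A: The optimised structure has a single imaginary frequency of 1553i cm-1. H8-O3 makes up 62% of the stretching of the two forming and breaking bonds in the imaginary mode, and H8-C8 makes up 38% of the stretching of the two forming and breaking bonds in the imaginary mode.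

B: What do the bond orders say there?

A: The charges are IAO charges and the bond orders are of Wiberg's kind, in the IAO basis, at B3LYP-D3(BJ)/def2-SVP. The saddle point has a bond order of 0.37 for H8-O3 at the transition state and a bond order of 0.49 for H8-C8. Beside them stand a bond order of 1.28 for C8-C6 and a bond order of 1.33 for C6-O9.

B: And the charges on the three atoms around the hydrogen transfer?

A: The path starts from H8 with a charge of 0.19 e at the reactant end of the path and reaches H8 with a charge of 0.24 e at the transition state. For the end oxygen it starts from O3 with a charge of -0.42 e at the reactant end of the path and reaches O3 with a charge of -0.37 e at the transition state. For the carbon it starts from C8 with a charge of -0.08 e at the reactant end of the path and reaches C8 with a charge of -0.14 e at the transition state.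

B: How far have the two bonds come?

A: H8-O3 has made 42% of its change in bond order, and H8-C8 has made 45% of its change in bond order. On average the two forming and breaking bonds stand at 43% of their change in bond order, with a synchronicity of 0.97 at the transition state.

B: And the place of the saddle point on the path?

A: The blind forecast that the transition state would be central holds: the saddle point is central.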